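`CC[N:5]([SiH3:2])[C:7](C)=[O:9]`

Start with what sits on the atoms that matter. On the left, N5 carries an ethyl group and a silyl group, and it is joined to C7. C7 carries a methyl group and a double bond to O9. The silicon, Si2, carries three hydrogens and nothing else. Here is the step as drawn: `CC[N:5]([SiH3:2])[C:7](C)=[O:9]>>CC/[N:5]=[C:7](\C)[O:9][SiH3:2]`. The step drawn here, read from left to right, is a 1,3-shift of a silyl group from nitrogen to oxygen. On the right, the ethyl group is still on N5 and the methyl group is still on C7, while the silyl group now sits on O9. Si2-O9 forms and Si2-N5 breaks. N5-C7 rises to a double bond and C7-O9 drops to a single bond.

What would a chemist make of that from the drawing alone? The forecaster pictured Si2, N5, C7 and O9 as a four-membered arrangement. It reasoned that O9 would be close enough to catch the silicon as it left N5. The forecaster judged that silicon could widen its coordination and hold both atoms for a moment. It thought that this easy coordination should offset the cost of the four-membered arrangement. The forecaster reasoned that silicon readily goes five-coordinate, so bonding to oxygen should lead. The transition state should be central, and the path should run in a single smooth stage through one saddle point.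

Now for the calculation, read along the path from the reactant end. Barriers are counted from the minimum at the reactant end of the path; unless something else is named they are given in electronic energy, in the gas phase, at B3LYP-D3(BJ)/def2-SVP. The bond orders are of Wiberg's kind, in the IAO basis. The two bonds to watch on the way up are Si2-O9 and Si2-N5. 25% into the stretch of the path in which the bonds change, the electronic energy at B3LYP-D3(BJ)/def2-SVP in the gas phase stands at 7.8 kcal/mol above the minimum at the reactant end of the path; Si2-O9 is 2.11 Å long (bond order 0.26), Si2-N5 is 1.89 Å long (0.68).

Where does the transition state lie? The transition state lies at 48% of the stretch of the path in which the bonds change. The blind forecast that the transition state would be central holds: the two forming and breaking bonds have made 53% of their change in bond order at the transition state, on average: by that measure (under 40% early, over 60% late) it is central; where it lies on the way, in per cent of the stretch, is another measure.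

How high is that saddle point? The climb comes out as an 11.3 kcal/mol barrier in electronic energy above the minimum at the reactant end of the path at ωB97M-V/def2-TZVP//B3LYP-D3(BJ)/def2-SVP in the gas phase. The path itself has a 13.6 kcal/mol barrier in electronic energy above the minimum at the reactant end of the path at B3LYP-D3(BJ)/def2-SVP in the gas phase. The blind forecast of 25.0 kcal/mol for the barrier in electronic energy above the minimum at the reactant end of the path at B3LYP-D3(BJ)/def2-SVP in the gas phase came out 11.4 kcal/mol too high.

Do Si2-O9 and Si2-N5 change together or one after the other? The blind forecast that Si2-O9 would change before Si2-N5 along the path stays open: the calculation does not settle it. As for the shape of the path, the forecast that the path would run in one stage holds: along the path the bonds change in one stage.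

Past the saddle point, look again at Si2-O9 and Si2-N5. 75% into the stretch of the path in which the bonds change, the electronic energy at B3LYP-D3(BJ)/def2-SVP in the gas phase stands at 9.6 kcal/mol above the minimum at the reactant end of the path; Si2-O9 is 1.78 Å long (bond order 0.64), Si2-N5 is 2.27 Å long (0.24). The point at 75% of that stretch is not the path's end: its energy stands 3.9 kcal/mol above the minimum at the product end of the path. The step as a whole has a reaction energy in electronic energy between the minima at the two ends of the path at B3LYP-D3(BJ)/def2-SVP in the gas phase that comes to 5.7 kcal/mol.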